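Which barriers do the four cycloaddition paths joining the diene `C/C=C/C=C/Cl` and the alkene `C=CC(=O)OC` show, and how do their transition states differ?

The labelled diene is `C/[CH:6]=[CH:8]/[CH:9]=[CH:5]/Cl`. Its two ends are C6 and C5: C6 carries a methyl group and C5 carries a chlorine. The inner carbons are C8, bonded to C6, and C9, bonded to C5. The labelled alkene is `COC(=O)[CH:4]=[CH2:1]`, where C4 carries the ester group and C1 is a bare methylene end.

Two ends can meet two ends in two ways. In one pairing C6 bonds to C4 and C5 bonds to C1, as in `C/[CH:6]=[CH:8]/[CH:9]=[CH:5]/Cl.COC(=O)[CH:4]=[CH2:1]>>COC(=O)[C@@H:4]1[C@H:6](C)[CH:8]=[CH:9][C@H:5](Cl)[CH2:1]1`. The methyl group then stands next to the ester group in the ring, and the chlorine stands next to C1. Path 3 and path 4 share this pairing. In the other pairing C6 bonds to C1 and C5 bonds to C4, as in `C/[CH:6]=[CH:8]/[CH:9]=[CH:5]/Cl.COC(=O)[CH:4]=[CH2:1]>>COC(=O)[C@@H:4]1[C@H:5](Cl)[CH:9]=[CH:8][C@H:6](C)[CH2:1]1`. The chlorine then stands next to the ester group. Path 2 and path 1 share this pairing. Each path makes two new carbon-carbon bonds. In all four, C8-C9 rises to a double bond, while C6-C8, C9-C5 and C4-C1 drop to single bonds. Within each pairing the paths go by different names: path 3 and path 1 are endo, path 4 and path 2 are exo, and in all four the ester carbonyl group is s-cis to the reacting C4-C1 double bond.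

From these structures the forecaster reasoned that the two substituents would differ in how strongly they polarize the diene. It mistakenly thought that the lone pair of the chlorine would stabilize an electron-poor carbon next to it better than a methyl group could; methyl does this better overall, since chlorine also withdraws electrons inductively. The forecaster expected that the chlorine would direct C5 toward C4, as in path 1 and path 2. Path 3 and path 4 were expected to lie above them. The forecaster judged that endo should lie below exo within each pairing, by a margin smaller than the gap between the pairings. The forecaster expected that the barriers would rise in the order path 1, path 2, path 3, path 4.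

Energies are given in electronic energy at ωB97M-V/def2-TZVP//B3LYP-D3(BJ)/def2-SVP in the gas phase, unless something else is named, and a barrier is counted from the separated molecules. The blind forecast that the barriers would rise in the order path 1, path 2, path 3 and path 4 stays open: the calculation does not settle it: in rising order of the barrier in electronic energy above the separated molecules at ωB97M-V/def2-TZVP//B3LYP-D3(BJ)/def2-SVP in the gas phase: path 3, 16.5 kcal/mol, and path 4, 16.5 kcal/mol, and path 1, 17.1 kcal/mol, and path 2, 17.1 kcal/mol, about the same.

The barrier in electronic energy above the separated molecules at ωB97M-V/def2-TZVP//B3LYP-D3(BJ)/def2-SVP in the gas phase of path 3 and that of path 4 lie 0.0 kcal/mol apart, which counts as about the same. Path 3 and path 4 lie too close to name a winner. Over all four paths the calculation has a range of 0.6 kcal/mol between the lowest and the highest value of the barrier in electronic energy above the separated molecules at ωB97M-V/def2-TZVP//B3LYP-D3(BJ)/def2-SVP in the gas phase in the series.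

Now the transition states themselves, where on each path the reacting atoms form a ring of six atoms. Here by bond order is meant the Wiberg bond order in the IAO basis, by charge the IAO charge, at B3LYP-D3(BJ)/def2-SVP. The transition state is early in all four paths.

Path 3 joins C6 to C4 and C5 to C1 in the endo arrangement. On average the two forming bonds stand at 36% of their change in bond order at the transition state of path 3, alongside a synchronicity of 0.79 at the transition state of path 3. Path 2 joins C6 to C1 and C5 to C4 in the exo arrangement. On average the two forming bonds stand at 36% of their change in bond order at the transition state of path 2, alongside a synchronicity of 0.77 at the transition state of path 2. Path 1 makes those same two bonds in the endo arrangement. On average the two forming bonds stand at 37% of their change in bond order at the transition state of path 1, alongside a synchronicity of 0.76 at the transition state of path 1. Path 4 returns to the bonds of path 3, now in the exo arrangement. On average the two forming bonds stand at 36% of their change in bond order at the transition state of path 4, alongside a synchronicity of 0.76 at the transition state of path 4. C5-C1 is further along than C6-C4 at the transition state of path 4.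

Next, the charges on the two alkene carbons. The calculation assigns -0.24 e on C1 at the transition state of path 3 and -0.21 e on C4. There follow -0.25 e on C1 at the transition state of path 2 and -0.20 e on C4. Beside these stand -0.25 e on C1 at the transition state of path 1 and -0.20 e on C4. Then come -0.23 e on C1 at the transition state of path 4 and -0.22 e on C4.

Now the products of the four paths. For `COC(=O)[C@H]1C[C@@H](Cl)C=C[C@H]1C` the calculation arrives at a reaction energy of -44.2 kcal/mol in electronic energy between the separate, relaxed molecules of the two sides at ωB97M-V/def2-TZVP//B3LYP-D3(BJ)/def2-SVP in the gas phase on path 3. For `COC(=O)[C@@H]1C[C@@H](C)C=C[C@H]1Cl` it comes to a reaction energy of -45.9 kcal/mol in electronic energy between the separate, relaxed molecules of the two sides at ωB97M-V/def2-TZVP//B3LYP-D3(BJ)/def2-SVP in the gas phase on path 2. The product `COC(=O)[C@H]1C[C@@H](C)C=C[C@H]1Cl` has a reaction energy of -46.4 kcal/mol in electronic energy between the separate, relaxed molecules of the two sides at ωB97M-V/def2-TZVP//B3LYP-D3(BJ)/def2-SVP in the gas phase on path 1. The product `COC(=O)[C@H]1C[C@H](Cl)C=C[C@@H]1C` has a reaction energy of -47.1 kcal/mol in electronic energy between the separate, relaxed molecules of the two sides at ωB97M-V/def2-TZVP//B3LYP-D3(BJ)/def2-SVP in the gas phase on path 4.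

The barriers can be read once more from the energies of the optimised geometries themselves. These are a barrier of 9.4 kcal/mol in electronic energy above the separated molecules at B3LYP-D3(BJ)/def2-SVP in the gas phase on path 3 and a barrier of 10.0 kcal/mol in electronic energy above the separated molecules at B3LYP-D3(BJ)/def2-SVP in the gas phase on path 2. The remaining two are a barrier of 9.8 kcal/mol in electronic energy above the separated molecules at B3LYP-D3(BJ)/def2-SVP in the gas phase on path 1 and a barrier of 9.3 kcal/mol in electronic energy above the separated molecules at B3LYP-D3(BJ)/def2-SVP in the gas phase on path 4.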